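`C[N:4]([C:7](OC1CC1)=[O:5])[Si:1](C)(C)C`

Start with the reacting atoms as drawn. N4 carries a methyl group, the trimethylsilyl group through Si1, and the carbonyl carbon C7. C7 holds O5 by a double bond, and its third neighbour is an oxygen that leads on to a cyclopropyl ring. The chain Si1, N4, C7, O5 links the silicon to the carbonyl oxygen.

The step as drawn is `C[N:4]([C:7](OC1CC1)=[O:5])[Si:1](C)(C)C>>C/[N:4]=[C:7](\OC1CC1)[O:5][Si:1](C)(C)C`.

The step drawn here, read from left to right, is a 1,3-shift of a silyl group from nitrogen to oxygen.

Si1-O5 forms and Si1-N4 breaks. N4-C7 rises to a double bond and C7-O5 drops to a single bond. The methyl group keeps its place on N4, and the cyclopropyloxy group keeps its place on C7.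

How high is the barrier for this silyl move? And how far does that number differ from one level of theory to the next? The saddle point and the minima on both sides were optimised at B3LYP-D3(BJ)/def2-SVP, and every other level here is a single point on those geometries. What follows is electronic energy at B3LYP-D3(BJ)/def2-SVP in the gas phase wherever nothing else is named, with each barrier counted from the reactant at its lowest located minimum.

Take the differences first. For the first of the single points, going from B3LYP-D3(BJ)/def2-SVP to B3LYP/6-31G(d)//B3LYP-D3(BJ)/def2-SVP, in electronic energy in the gas phase, lowers the barrier, counted from the reactant at its lowest located minimum, by 2.9 kcal/mol. Now the dispersion term on its own: at B3LYP-D3(BJ)/def2-SVP, in electronic energy, the D3(BJ) dispersion term raises the barrier, counted from the reactant at its lowest located minimum, by 1.9 kcal/mol. Two further single points remain. For the first of this pair, going from B3LYP-D3(BJ)/def2-SVP to ωB97X-D/def2-SVP//B3LYP-D3(BJ)/def2-SVP, in electronic energy in the gas phase, moves the barrier, counted from the reactant at its lowest located minimum, by 0.1 kcal/mol, which counts as about the same. For the second, going from B3LYP-D3(BJ)/def2-SVP to ωB97X-D/6-311+G(d,p)//B3LYP-D3(BJ)/def2-SVP, in electronic energy in the gas phase, raises the barrier, counted from the reactant at its lowest located minimum, by 1.3 kcal/mol.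

Now the heights themselves, beginning where the geometries were found. The silyl move has a barrier in electronic energy above the reactant at its lowest located minimum at B3LYP-D3(BJ)/def2-SVP in the gas phase that comes to 24.3 kcal/mol. The list of single points opens with a barrier in electronic energy above the reactant at its lowest located minimum at B3LYP/6-31G(d)//B3LYP-D3(BJ)/def2-SVP in the gas phase that comes to 21.4 kcal/mol. Next stands a barrier in electronic energy above the reactant at its lowest located minimum at B3LYP/def2-SVP//B3LYP-D3(BJ)/def2-SVP in the gas phase that comes to 22.4 kcal/mol. Then comes a barrier in electronic energy above the reactant at its lowest located minimum at ωB97X-D/def2-SVP//B3LYP-D3(BJ)/def2-SVP in the gas phase that comes to 24.4 kcal/mol. The list closes with a barrier in electronic energy above the reactant at its lowest located minimum at ωB97X-D/6-311+G(d,p)//B3LYP-D3(BJ)/def2-SVP in the gas phase that comes to 25.6 kcal/mol.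

That leaves the two ends of the step. What separates the silyl group on nitrogen from the silyl group on oxygen in energy? The calculation starts here from a reaction energy in electronic energy between the separate, relaxed molecules of the two sides at B3LYP-D3(BJ)/def2-SVP in the gas phase that comes to 11.1 kcal/mol. The first single point brings a reaction energy in electronic energy between the separate, relaxed molecules of the two sides at B3LYP/6-31G(d)//B3LYP-D3(BJ)/def2-SVP in the gas phase that comes to 7.6 kcal/mol. The second brings a reaction energy in electronic energy between the separate, relaxed molecules of the two sides at B3LYP/def2-SVP//B3LYP-D3(BJ)/def2-SVP in the gas phase that comes to 8.7 kcal/mol. The third brings a reaction energy in electronic energy between the separate, relaxed molecules of the two sides at ωB97X-D/def2-SVP//B3LYP-D3(BJ)/def2-SVP in the gas phase that comes to 12.5 kcal/mol. The fourth brings a reaction energy in electronic energy between the separate, relaxed molecules of the two sides at ωB97X-D/6-311+G(d,p)//B3LYP-D3(BJ)/def2-SVP in the gas phase that comes to 12.9 kcal/mol.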